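As drawn, `C=CC[N+:1](=[CH2:9])[O-:6]` carries an allyl group on the positively charged nitrogen N1, which is doubly bonded to the unsubstituted methylene carbon C9 and singly bonded to the negatively charged oxygen O6. Its partner, `CC(=O)N[CH:5]=[CH2:4]`, is an alkene whose carbon C5 bears the nitrogen of an acetamide group, while C4 is a plain methylene end. The product `C=CC[N:1]1[CH2:9][CH2:4][C@@H:5](NC(C)=O)[O:6]1` contains a five-membered ring in which C5, with the acetamide nitrogen still attached, sits next to the ring oxygen. Two bonds form, C9-C4 and O6-C5. The double bond C9-N1 drops to a single bond, and C4-C5 drops to a single bond as well. The allyl double bond and the amide carbonyl group are drawn the same on both sides of the equation.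

At the saddle point the reacting atoms form a ring of five atoms, and the approach is exo. The saddle point and the minima on both sides were optimised at B3LYP-D3(BJ)/def2-SVP; every other level discussed below is a single point on those structures. What remains open can be put as questions. How high is the barrier at the level of the optimisation? What does each of the other levels give for it, and by how much does each number differ from the first?

For the energies a convention is needed: the level is B3LYP-D3(BJ)/def2-SVP in the gas phase and the energies are given in electronic energy, unless something else is named; a barrier is counted from the separated molecules. On the optimised structures the cycloaddition has a barrier of 5.2 kcal/mol in electronic energy above the separated molecules at B3LYP-D3(BJ)/def2-SVP in the gas phase. With the same basis set, a single point yields a barrier of 12.9 kcal/mol in electronic energy above the separated molecules at B3LYP/def2-SVP//B3LYP-D3(BJ)/def2-SVP in the gas phase. The next level in the series returns a barrier of 5.0 kcal/mol in electronic energy above the separated molecules at B3LYP-D3(BJ)/6-31G(d)//B3LYP-D3(BJ)/def2-SVP in the gas phase. A further single point comes out as a barrier of 9.3 kcal/mol in electronic energy above the separated molecules at M06-2X/6-311+G(d,p)//B3LYP-D3(BJ)/def2-SVP in the gas phase. The last two levels share a functional name; one of them has a barrier of 7.8 kcal/mol in electronic energy above the separated molecules at ωB97X-D/def2-SVP//B3LYP-D3(BJ)/def2-SVP in the gas phase. The other has a barrier of 12.1 kcal/mol in electronic energy above the separated molecules at ωB97X-D/def2-TZVP//B3LYP-D3(BJ)/def2-SVP in the gas phase.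

The reaction energies can be treated briefly. The calculation finds a -32.2 kcal/mol reaction energy in electronic energy between the separate, relaxed molecules of the two sides at B3LYP-D3(BJ)/def2-SVP in the gas phase. For the final level of the series the result is a -33.4 kcal/mol reaction energy in electronic energy between the separate, relaxed molecules of the two sides at ωB97X-D/def2-TZVP//B3LYP-D3(BJ)/def2-SVP in the gas phase.

The shifts against the level of the optimisation are taken in the same sequence. In electronic energy in the gas phase, the change from B3LYP-D3(BJ)/def2-SVP to B3LYP/def2-SVP//B3LYP-D3(BJ)/def2-SVP raises the barrier, counted from the separated molecules, by 7.6 kcal/mol. In electronic energy in the gas phase, the change from B3LYP-D3(BJ)/def2-SVP to B3LYP-D3(BJ)/6-31G(d)//B3LYP-D3(BJ)/def2-SVP moves the barrier, counted from the separated molecules, by 0.2 kcal/mol, which counts as about the same. In electronic energy in the gas phase, the change from B3LYP-D3(BJ)/def2-SVP to M06-2X/6-311+G(d,p)//B3LYP-D3(BJ)/def2-SVP raises the barrier, counted from the separated molecules, by 4.1 kcal/mol. In electronic energy in the gas phase, the change from B3LYP-D3(BJ)/def2-SVP to ωB97X-D/def2-SVP//B3LYP-D3(BJ)/def2-SVP raises the barrier, counted from the separated molecules, by 2.6 kcal/mol. In electronic energy in the gas phase, the change from B3LYP-D3(BJ)/def2-SVP to ωB97X-D/def2-TZVP//B3LYP-D3(BJ)/def2-SVP raises the barrier, counted from the separated molecules, by 6.9 kcal/mol.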